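Let us read the drawing before anything else. The reactant is `CN[C:2]12N[N:1]1[C:5](N)=[CH:6]2`. C2 carries the methylamino group and is bonded to two nitrogens: N1 and the ring nitrogen that bears a hydrogen. Those three atoms make a small ring as drawn. N1 is also bonded to C5, C5 carries the amino group and is double-bonded to C6, and C6 is joined back to C2. The bond C2-N1 is therefore shared by both rings of the bicycle.

The product is `CN[c:2]1[nH][n:1][c:5](N)[cH:6]1`, a single five-membered ring with the same two substituents on the same carbons. Going from one drawing to the other, only one bond has to go: C2-N1 breaks. What remains is a reshuffling of the bonds among C2, C6, C5 and N1, for which we write nothing further on the board. At the saddle point the reacting atoms C2 and N1 form a ring of three atoms with the bridging nitrogen.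

The saddle point and the minima on either side of it were optimised at B3LYP-D3(BJ)/def2-SVP, and the other levels are single points on those geometries. Now we need a convention for the energies: barriers are counted from the minimum at the reactant end of the path; unless something else is named they are given in electronic energy, in the gas phase, at B3LYP-D3(BJ)/def2-SVP.

The questions we put on the board are these. How high is the climb to the cleavage of C2-N1 at the geometry's own level? How far does that number move when the level changes?

We take the barriers as one set: on the geometries optimised at B3LYP-D3(BJ)/def2-SVP, the saddle point's and those of the minima on both sides, the barrier in electronic energy above the minimum at the reactant end of the path in the gas phase comes to 4.7 kcal/mol at B3LYP-D3(BJ)/def2-SVP, 4.7 kcal/mol at B3LYP/def2-SVP, 7.3 kcal/mol at M06-2X/def2-TZVP and 6.5 kcal/mol at ωB97M-V/def2-TZVP.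

The reaction energies get their own line. For the geometry's own level we write down a reaction energy of -78.9 kcal/mol in electronic energy between the minima at the two ends of the path at B3LYP-D3(BJ)/def2-SVP in the gas phase. Beside it goes a reaction energy of -78.5 kcal/mol in electronic energy between the minima at the two ends of the path at B3LYP/def2-SVP//B3LYP-D3(BJ)/def2-SVP in the gas phase. Then comes a reaction energy of -73.3 kcal/mol in electronic energy between the minima at the two ends of the path at M06-2X/def2-TZVP//B3LYP-D3(BJ)/def2-SVP in the gas phase. The fourth entry is a reaction energy of -72.6 kcal/mol in electronic energy between the minima at the two ends of the path at ωB97M-V/def2-TZVP//B3LYP-D3(BJ)/def2-SVP in the gas phase.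

Now the shifts of the barrier, in the same order of levels. In electronic energy in the gas phase, the change from B3LYP-D3(BJ)/def2-SVP to B3LYP/def2-SVP//B3LYP-D3(BJ)/def2-SVP moves the barrier, counted from the minimum at the reactant end of the path, by 0.0 kcal/mol, which counts as about the same. In electronic energy in the gas phase, the change from B3LYP-D3(BJ)/def2-SVP to M06-2X/def2-TZVP//B3LYP-D3(BJ)/def2-SVP raises the barrier, counted from the minimum at the reactant end of the path, by 2.6 kcal/mol. In electronic energy in the gas phase, the change from B3LYP-D3(BJ)/def2-SVP to ωB97M-V/def2-TZVP//B3LYP-D3(BJ)/def2-SVP raises the barrier, counted from the minimum at the reactant end of the path, by 1.7 kcal/mol.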